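`CCO[c:1]1nc[cH:9][n:6][n:5]1.c1cc(C[C:4]#[CH:2])co1`

An ethoxy group sits on C1 of the six-membered ring, and C1 is bonded to N5 and to a second ring nitrogen. C9, the other reacting carbon of that ring, carries a hydrogen and is bonded to N6, so the neighbours N5 and N6 link the two reacting carbons across the ring. The partner has a terminal triple bond: C2 carries a hydrogen, and C4 carries a methylene group that joins it to a furan ring. The step as drawn is `CCO[c:1]1nc[cH:9][n:6][n:5]1.c1cc(C[C:4]#[CH:2])co1>>CCO[c:1]1nc[cH:9][cH:2][c:4]1Cc1ccoc1.[N:6]#[N:5]`.

What has to change? Two bonds form, C1-C4 and C9-C2, and two break, C1-N5 and N6-C9. N5 and N6 leave the ring as dinitrogen. The ethoxy group stays on C1 and the methylene group stays on C4, so these two groups stand on neighbouring atoms of the new ring. That ring again has six atoms and keeps one nitrogen.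

As drawn, from left to right, this step is a Diels-Alder reaction of a triazine or pyridazine with an alkyne in which dinitrogen leaves in the same kinetic step. From the saddle point the path followed at this level leads down to the aromatic ring and dinitrogen and passes the bicyclic adduct's geometry without stopping at a minimum.

How high is the saddle point of this step, and how far does that number differ from one level to another? The saddle point and the minima on both sides were optimised at B3LYP-D3(BJ)/def2-SVP, and every other level here is a single point on those geometries. The level is B3LYP-D3(BJ)/def2-SVP in the gas phase, the energies are given in electronic energy and a barrier is counted from the separated molecules, unless something else is named.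

Three other levels stand beside the geometry's own, each with a functional and a basis set of its own. Taken one after another, their shifts come first. Going from B3LYP-D3(BJ)/def2-SVP to M06-2X/6-31G(d)//B3LYP-D3(BJ)/def2-SVP, in electronic energy in the gas phase, moves the barrier, counted from the separated molecules, by 0.8 kcal/mol: the two values count as about the same. A second single point brings another functional and another basis set: going from B3LYP-D3(BJ)/def2-SVP to PBE0-D3(BJ)/def2-TZVP//B3LYP-D3(BJ)/def2-SVP, in electronic energy in the gas phase, moves the barrier, counted from the separated molecules, by 0.7 kcal/mol: the two values count as about the same. The third single point completes the series: going from B3LYP-D3(BJ)/def2-SVP to ωB97X-D/6-311+G(d,p)//B3LYP-D3(BJ)/def2-SVP, in electronic energy in the gas phase, raises the barrier, counted from the separated molecules, by 4.9 kcal/mol.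

With the shifts told, the barriers themselves come next, in the same order. For this one saddle point, level after level on the same structures (the saddle point and the minima on both sides, from B3LYP-D3(BJ)/def2-SVP), the barrier in electronic energy above the separated molecules in the gas phase reads 19.6 kcal/mol at B3LYP-D3(BJ)/def2-SVP, 20.4 kcal/mol at M06-2X/6-31G(d), 20.3 kcal/mol at PBE0-D3(BJ)/def2-TZVP and 24.5 kcal/mol at ωB97X-D/6-311+G(d,p).

One question remains, on the two ends of the step: what energy separates the starting molecules from the new ring and dinitrogen? The calculation arrives at a reaction energy that comes to -99.5 kcal/mol in electronic energy between the separate, relaxed molecules of the two sides at B3LYP-D3(BJ)/def2-SVP in the gas phase. The first single point brings a reaction energy that comes to -100.6 kcal/mol in electronic energy between the separate, relaxed molecules of the two sides at M06-2X/6-31G(d)//B3LYP-D3(BJ)/def2-SVP in the gas phase. The second has a reaction energy that comes to -98.0 kcal/mol in electronic energy between the separate, relaxed molecules of the two sides at PBE0-D3(BJ)/def2-TZVP//B3LYP-D3(BJ)/def2-SVP in the gas phase. The series ends on a reaction energy that comes to -100.2 kcal/mol in electronic energy between the separate, relaxed molecules of the two sides at ωB97X-D/6-311+G(d,p)//B3LYP-D3(BJ)/def2-SVP in the gas phase.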